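Seeing `O([C@H:2](c1nnn[nH]1)C)c1c(cc(cc1)C)C.O=C1[N:7](C(c2ccccc21)=O)[O:4]>>O(c1c(C)cc(C)cc1)[C:2](C)c1[nH]nnn1.c1cccc2C([N:7]([OH:4])C(c12)=O)=O`, the forecaster judged C2 a favourable carbon to give up its hydrogen. The drawing shows a hydrogen atom transfer to the phthalimide N-oxyl radical. C2 carries H2, a methyl group, an aryloxy oxygen and the tetrazole ring. In the phthalimide oxyl, the radical oxygen O4 is bonded to N7, and N7 stands between the two carbonyl groups. The forecaster saw the structures, the changing bonds, the method and what was asked, but no number.

The forecaster reasoned that the lone pair of the aryloxy oxygen should feed the developing radical. It thought the tetrazole ring could spread the spin through its pi system. The methyl group was thought to add a mild stabilisation of its own. The forecaster concluded that the carbon-hydrogen bond should be considerably weaker than an ordinary tertiary one. It judged that bond to be somewhat weaker than the new oxygen-hydrogen bond. The forecaster argued that the two carbonyl groups should make the oxyl electrophilic. That radical should pair well with the oxygen-bearing carbon, while the tetrazole ring should work a little against this. The forecaster thought the oxyl fairly stabilised and not especially reactive, so the barrier should not vanish. The forecaster expected some added cost at the tertiary centre. It reasoned that the acidic ring hydrogen could bind the partners and lower their energy, and that much of this contact could remain at the saddle point. The forecaster pictured a transition state close to central, with both bonds stretched. It reasoned that H2-O4 should be the shorter of the two, given a shorter equilibrium bond.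

Now for the calculation. Energies are gas-phase electronic energy, measured from the partners' complex. A neural network potential named OrbMol v2 provided the structures and energies. The potential imitates ωB97M-V/def2-TZVPD. The electronic energies were corrected by a small network trained on similar steps at the potential's target DFT level. The step has an activation barrier of 21.7 kcal/mol. The blind guess of 13.0 kcal/mol for the barrier was 8.7 kcal/mol too low. Next comes a reaction energy of 4.9 kcal/mol from start to end of the path, the products lying together as one complex. At this level, and between these complexes, the step is uphill, so the guess that the carbon-hydrogen bond is weaker than the new oxygen-hydrogen bond was not borne out. The start is one located arrangement of the partners, in one conformer, which need not be the lowest.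

The geometry comes next, one bond at a time. Within the phthalimide oxyl, N7-O4 shows N7-O4 measuring 1.25 Å at the reactant end of the path, an N7-O4 distance of 1.32 Å at the saddle point and an N7-O4 distance of 1.37 Å at the end of the path.

C2-H2 breaks in this step. The optimised structures give C2-H2 of length 1.09 Å at the path's reactant end and a C2-H2 distance of 1.32 Å in the transition structure. The forecast of 1.29 Å for C2-H2 ended up 0.03 Å too short.

H2-O4 forms in this step. The optimised structures give H2-O4 at 0.97 Å at the product end and an H2-O4 distance of 1.23 Å at the transition state. On this new bond, the forecast of 1.22 Å for H2-O4 lay 0.01 Å too short. Electronic energies include no zero-point energy, and a hydrogen moves in this step.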